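`CC(C)/[N:2]=[CH:1]/[O:4][C:3](C)=O>>CC(C)[N:2]([C:3](C)=O)[CH:1]=[O:4]`

`C[C:3](=O)[O:4]/[CH:1]=[N:2]/c1ccc(F)cc1>>C[C:3](=O)[N:2](c1ccc(F)cc1)[CH:1]=[O:4]`

The pair shown is made of two reactions of a single class: from left to right as drawn, a Mumm rearrangement each time.

The single change between the two reactions is the group on N2: isopropyl in the isopropyl member, 4-fluorophenyl in the 4-fluorophenyl member. On the left-hand side of each reaction stands one molecule, in which C1 carries a hydrogen and links N2 to O4, and O4 bears the acetyl group through its carbonyl carbon C3. On the right-hand side stands one molecule again, in which N2 carries three groups: the varied group, the acetyl group through C3, and a formyl group made up of C1 and O4. In both members the right-hand side has a new bond, N2-C3, and the O4-C3 bond is lost. C1-O4 rises to a double bond, and C1-N2 drops to a single bond. The varied group stands on N2 on both sides, so it sits directly on an atom whose bonds change. In the isopropyl member it is attached through the carbon that bears the two methyl groups. In the 4-fluorophenyl member it is attached through a ring carbon, and the fluorine stands on the ring carbon opposite.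

The structures of reactants and products were optimised once, in the gas phase, and both media use them; neither the kind of energy nor the level changes: each number is an electronic reaction energy at B3LYP-D3(BJ)/def2-SVP; lower means more negative or less positive, and a lower member is named only where the two differ by more than 1.0 kcal/mol; either member's reaction energy is a difference between the reactant and the product, each at its lowest located minimum: right-hand side less left-hand side.

The isopropyl member's reaction energy in the gas phase amounts to -16.6 kcal/mol, the 4-fluorophenyl member's to -13.7 kcal/mol, so that the isopropyl member lies 2.9 kcal/mol lower.

The reaction energies in a conductor-like polarizable continuum model of acetonitrile are -17.5 kcal/mol (the isopropyl member) and -15.4 kcal/mol (the 4-fluorophenyl member): the isopropyl member is lower in reaction energy by 2.1 kcal/mol.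

The 4-fluorophenyl member's reaction energy less the isopropyl member's equals the energy of an exchange on paper, in which the 4-fluorophenyl member's reaction runs forwards and the isopropyl member's backwards.

Between the gas phase and the conductor-like model of acetonitrile the shifts in reaction energy are -0.9 kcal/mol for the isopropyl member, -1.7 kcal/mol for the 4-fluorophenyl member: the difference goes from +2.9 kcal/mol to +2.1 kcal/mol, a change of 0.8 kcal/mol.

For 136 pairs from 109 reactions of the class, one reaction energy shifts by 0.9 kcal/mol and a pair's difference by 0.7 kcal/mol (median sizes); in eight pairs out of ten the difference changes by 1.2 kcal/mol at most; for the 96 pairs that can be ranked in the gas phase, the ranking in the conductor-like model of acetonitrile is the same in 92, reversed in none and too close to call in 4; this pair is part of that count.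

Looking ahead to the next pair of this class, take the difference as it stands in the gas phase and use that value in the conductor-like model of acetonitrile: eight pairs out of ten stay within 1.2 kcal/mol; of the 96 ranked pairs the ranking survives in 92; one reaction energy alone shifts by 0.9 kcal/mol in the median, more than the 0.7 kcal/mol of a difference but short of double; what is measured is the change of medium, not the error of the continuum model.

Held against that rule, this pair's difference changes by 0.8 kcal/mol, within the rule's 1.2 kcal/mol; the ranking is the same both times: the isopropyl member lies lower in the gas phase and in the conductor-like model of acetonitrile.

How often such an estimate holds was counted on some computed cases of the class; for further cases it may hold less often.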